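Which bonds does this step make and change, and what stands at its reacting atoms? In the azine `C[c:2]1[n:5][cH:3][cH:8][n:10][n:4]1`, C2 bears a methyl group and stands between N4 and N5, while C8 bears a hydrogen and stands between C3 and N10. In the alkene `COC[C:1](C)=[CH2:11]`, C1 bears a methyl group and a methoxymethyl group, and C11 is a methylene end. The product is `COC[C@:1]1(C)[C@H:8]2[CH:3]=[N:5][C@:2](C)([N:4]=[N:10]2)[CH2:11]1`.

The step drawn here, read from left to right, is a Diels-Alder reaction of an azine with an alkene.

The azine ring holds three nitrogen atoms and three carbon atoms. Two bonds form: C2-C11 joins the ring carbon with the methyl group to the methylene end, and C8-C1 joins the ring carbon with the hydrogen to the alkene carbon with the two groups. No drawn bond breaks. The product is bicyclic, and three bridges join C2 and C8. In the bridge through C11 and C1, C11-C1 drops to a single bond; in the bridge through N4 and N10, N4-N10 rises to a double bond; in the bridge through N5 and C3, N5-C3 rises to a double bond. C2-N4, C2-N5, C3-C8 and N10-C8 stand as single bonds in the product. C1 now has four carbon neighbours, and C1, C2 and C8 are drawn as stereocentres.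

The energies are electronic, in the gas phase; each reaction energy is taken between the separate, relaxed molecules of the two sides; one set of geometries, optimised at B3LYP-D3(BJ)/def2-SVP, serves both levels. The reaction energy of this step is -4.4 kcal/mol at B3LYP/def2-SVP, -14.6 kcal/mol at B3LYP-D3(BJ)/def2-SVP: a shift of -10.2 kcal/mol. Within the class, over 586 counted steps, the shift has a median of -10.4 kcal/mol, eight of ten from -12.3 kcal/mol to -8.6 kcal/mol; this step is among those counted and lies inside that span. On a further step of the class, the class's rule gives that step's reaction energy at B3LYP-D3(BJ)/def2-SVP as the one at B3LYP/def2-SVP less 10.4 kcal/mol; 1.9 kcal/mol is the margin, that span's farthest reach from its median; the margin tells how well the one level can stand in for the other in this class, not how accurate either is. This step by the rule: -4.4 kcal/mol less 10.4 kcal/mol comes to -14.8 kcal/mol; the value computed at B3LYP-D3(BJ)/def2-SVP is -14.6 kcal/mol; the two values lie 0.2 kcal/mol apart, inside the margin.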